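Start with the drawing and with what sits on each reacting atom: `C/[N:2]=[N+:3](\C)[N-:4]c1cccc(Cl)c1.C[C:9]#[CH:6]>>C[N:2]1[N:3](C)[N:4](c2cccc(Cl)c2)[C:9](C)=[CH:6]1`. The step drawn here, read from left to right, is a 1,3-dipolar cycloaddition of an azimine to an alkyne.

The three-nitrogen partner is `C/[N:2]=[N+:3](\C)[N-:4]c1cccc(Cl)c1`, a chain of N2, N3 and N4 with a double bond between N2 and N3 and a single bond between N3 and N4. Every nitrogen in that chain carries a substituent. N2, at one end, carries a methyl group. N3, in the middle, carries the second methyl group and the formal positive charge. N4, at the other end, carries the formal negative charge and the aryl group, a phenyl ring with a chlorine meta to N4.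

The other partner is `[CH:6]#[C:9]C`, propyne, a terminal alkyne. C6 is its end carbon and carries a hydrogen; C9 is its inner carbon and carries a methyl group.

The two ends of the nitrogen chain take up the two alkyne carbons: N2 pairs with the hydrogen-bearing C6, and N4 pairs with the methyl-bearing C9. Two bonds form, N2-C6 and N4-C9. N2-N3 drops to a single bond, and C6-C9 drops to a double bond. N3-N4 is drawn as a single bond on both sides of the arrow. At the saddle point the reacting atoms form a ring of five atoms.

The product, `CC1=CN(C)N(C)N1c1cccc(Cl)c1`, is a five-membered ring of three nitrogens and two carbons, with a carbon-carbon double bond inside it and the formal charges gone.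

In this class two molecules meet at the saddle point; level, geometries and harmonic frequencies: B3LYP-D3(BJ)/def2-SVP, gas phase; both barriers count from the separated molecules. The energy that vibrations keep at absolute zero, the zero-point energy, differs between starting point and saddle point: that difference is added. This reaction's barrier: 11.5 kcal/mol in electronic energy, 12.6 kcal/mol with zero-point energy; the correction is +1.1 kcal/mol. 338 reactions of the class are counted: their median correction is +1.0 kcal/mol, and four of five run from +0.7 kcal/mol to +1.3 kcal/mol. For a further reaction of the class: its electronic barrier plus 1.0 kcal/mol, margin 0.3 kcal/mol: enough in at least four of five counted reactions. Here: 12.5 kcal/mol by the sum, 12.6 kcal/mol by the calculation: 0.1 kcal/mol apart, inside the margin.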